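In the step `C/[C:9](O[CH2:8][CH:3]=O)=[CH:1]\N>>C[C:9]1([CH:1](N)[CH:3]=O)O[CH2:8]1`, an amino group and one hydrogen sit on C1, a methyl group and an ether oxygen sit on C9, and a carbon-carbon double bond joins C1 and C9. A class means here the same pattern of bonds that form, break or change their order, between the same elements; its members are steps of two public data sets, computed anew. The reactant is an open chain with an alkene at one end and an aldehyde at the other. The ether oxygen links the alkene carbon C9 to the methylene carbon C8, and C8 carries the aldehyde carbon C3, which bears one hydrogen and a doubly bonded oxygen. As drawn, C9 reaches C8 through the ether oxygen alone, and C1 has no bond to C3. All four reacting atoms are carbon, and the ether oxygen, the amino nitrogen and the aldehyde oxygen are spectators to the bond changes as drawn. Reactant and product are neutral isomers. Two bonds form in this step, and one breaks. C8-C3 breaks and C3-C1 forms: the aldehyde group moves from C8 to C1. C8-C9 forms, and C9-C1 drops to a single bond. At the saddle point the reacting atoms form a ring of four atoms. The product is an oxirane, with a new three-membered ring made up of C8, C9 and the ether oxygen. C8 is the methylene carbon of that ring. C9 is now a ring carbon with the methyl group and C1 as its two substituents, and C1 now bears the amino group, one hydrogen and the aldehyde group. Geometries from B3LYP-D3(BJ)/def2-SVP; on them electronic energies in the gas phase, barriers from the minimum at the reactant end of the path. From M06-2X/def2-TZVP to ωB97M-V/def2-TZVP this step's barrier goes from 72.5 kcal/mol to 71.7 kcal/mol: by -0.8 kcal/mol. Among the 256 steps of its class computed alike the median move is +0.8 kcal/mol; between -0.4 kcal/mol and +2.1 kcal/mol lie eight of ten: this step lies under the lower end of that span. The barrier at M06-2X/def2-TZVP with the class's median added came within 1.3 kcal/mol of the barrier at ωB97M-V/def2-TZVP in eight of ten or more of these steps: allow for as much on a next step of the class. This step's own sum, 73.3 kcal/mol, misses its barrier at ωB97M-V/def2-TZVP by 1.6 kcal/mol: more than the allowance; taken as it is, the barrier at M06-2X/def2-TZVP misses that at ωB97M-V/def2-TZVP by 0.8 kcal/mol; this step is itself among the 256 steps counted.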